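`CC(=O)[C:4]#[N+:6][O-:5].CCOC(=O)[C:1]#[CH:2]`

Look at the reacting atoms of this step and you find an acetyl group on C4 and an ethyl ester group on C1: `CC(=O)[C:4]#[N+:6][O-:5].CCOC(=O)[C:1]#[CH:2]>>CCOC(=O)[c:1]1[o:5][n:6][c:4](C(C)=O)[cH:2]1`. As drawn, from left to right, this step is a 1,3-dipolar cycloaddition of a nitrile oxide to an alkyne.

What do you have on the left? One molecule is the nitrile oxide, with the atoms C4, N6 and O5 in a row, a triple bond C4-N6, a formal positive charge on N6 and a formal negative charge on O5. The other is ethyl propiolate, an alkyne with the triple bond C2-C1, and its terminal carbon C2 carries a hydrogen. And on the right? You have one molecule, an isoxazole, with no formal charges. Which bonds are new? There are two: C4-C2 forms between the nitrile oxide's carbon and the terminal alkyne carbon, and O5-C1 forms between the oxygen and the ester-bearing carbon. Which bonds are gone? As drawn, none breaks; C4-N6 and C2-C1, triple on the left, are ring bonds on the right. The ring has five atoms, and you read them in the order C1, O5, N6, C4, C2.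

By reaction energy is meant the difference between the separate, relaxed molecules of the two sides; electronic energies in the gas phase are used throughout; one set of geometries, optimised at B3LYP-D3(BJ)/def2-SVP, serves both levels. For this step the calculation gives a reaction energy of -86.9 kcal/mol at B3LYP-D3(BJ)/def2-SVP and of -81.0 kcal/mol at B3LYP-D3(BJ)/def2-TZVP; that is a shift of +5.9 kcal/mol. Within the class, over 231 counted steps, the shift has a median of +6.5 kcal/mol, eight of ten from +5.4 kcal/mol to +7.7 kcal/mol; this step is among those counted and lies inside that span. On a further step of the class, the reaction energy at B3LYP-D3(BJ)/def2-TZVP is estimated as the one at B3LYP-D3(BJ)/def2-SVP plus 6.5 kcal/mol, allowing 1.2 kcal/mol, that span's farthest reach from its median; what the margin covers is the shift's spread among the counted steps, not the error of either level. Applied to this step, the rule turns -86.9 kcal/mol into -80.4 kcal/mol (plus 6.5 kcal/mol); the calculation at B3LYP-D3(BJ)/def2-TZVP has -81.0 kcal/mol; 0.6 kcal/mol apart, inside the margin.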